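Here is the drawing the forecaster thought about: `c1(nc(CCCC[C@H]2CO[C@](C)(OC2)[C@]([O-:2])(OCC(F)(F)F)[NH+:3]2CCCC2)c(o1)C(F)(F)F)-c1ccc(C)cc1.c1cc[c:10]([nH:8]c1)=[O:7]>>[C@H]1(CCCCc2nc(-c3ccc(C)cc3)oc2C(F)(F)F)CO[C@@]([C@](OCC(F)(F)F)([N:3]2CCCC2)[OH:2])(OC1)C.[OH:7][c:10]1cccc[n:8]1`.

The forecaster thought at once of the charges. It reasoned that a formal alkoxide and a formal ammonium so near each other should be very costly. It expected the loss of that charge separation to release much more energy than the pyridone would pay for becoming its hydroxy tautomer. The step should therefore be strongly downhill, and the transition state should be early. The forecaster inferred a barrier to match. The forecaster pictured the reactants as preorganised, and it judged that little heavy-atom motion would be needed. It assumed a concerted but somewhat asynchronous motion, with H8 moving first toward O2 and H3 coming after it. Both hydrogens should then sit near the middle of their transfers at the transition state, with N8-H8 stretched beyond a normal bond and H3-O7 somewhat long.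

The change drawn is a proton relay through 2-pyridone which converts a zwitterionic tetrahedral adduct into the neutral one.

Let us read the drawing slowly before any number goes up. In the reactant, O2 carries the negative charge and N3 the positive one, and both sit on the same carbon. N3 belongs to a five-membered ring, and that carbon is also bonded to the trifluoroethoxy oxygen and to a carbon of a six-membered ring with two oxygens in it. The long side chain carries none of the bonds we care about. Two bonds form, O2-H8 and H3-O7. Two bonds break, N3-H3 and N8-H8. O7-C10 falls to a single bond in the hydroxy tautomer.

Both energies and geometries rest on OrbMol v2 (a neural network potential). Energies are gas-phase electronic energy, counted from the starting minimum, if nothing else is said; in that minimum the molecules form one complex.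

For the overall step, the calculation gives a -0.4 kcal/mol reaction energy between the minima at either end, with the products together as one complex. At this level, and between these complexes, the step is less downhill than the forecaster expected. The climb comes out as a barrier of 5.8 kcal/mol. The blind guess of 3.0 kcal/mol for the barrier ended up 2.8 kcal/mol too low. The path started from one initial conformer.

Now let us look at the saddle point itself. GFN2-xTB gave the bond orders, of Wiberg's kind. The bonds around H8 show N8-H8 with a bond order of 0.35 in the transition state and O2-H8 with a bond order of 0.51. Around H3 we find N3-H3 with a bond order of 0.68 and H3-O7 with a bond order of 0.21. In the pyridone ring we read O7-C10 with a bond order of 1.37.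

Next come the distances, one hydrogen at a time. Take H8 and its tie to the ring nitrogen: the geometries give an N8-H8 length of 1.05 Å at the reactant end of the path and N8-H8 measuring 1.37 Å in the transition state. The forecast of 1.25 Å for N8-H8 came out 0.12 Å too short.

On the other hydrogen, the ammonium nitrogen has N3-H3 at 1.04 Å at the path's reactant end and N3-H3 measuring 1.11 Å at the saddle. Side by side, N3-H3 at the transition state, 1.11 Å, is shorter than N8-H8, 1.37 Å.

Turning to O2, the other neighbour of H8, we have O2-H8 at 1.15 Å in the transition structure and O2-H8 measuring 0.99 Å at the end of the path.

That leaves the oxygen of the pyridone. Reading its contact with H3 backward, we have an H3-O7 separation of 1.01 Å at the product end of the path and H3-O7 measuring 1.46 Å in the transition state. The guess of 1.30 Å for H3-O7 came out 0.16 Å too short. The potential stands in for ωB97M-V with def2-TZVPD. To match DFT on steps of this kind, the energy of the saddle point was lowered by three tenths of a kcal/mol.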